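What can be read off the drawing before any number is asked for? The acetyl member is `CC(=O)/[CH:4]=[N+:9](\C)[CH2-:7].C/[CH:1]=[CH:8]\OC(F)(F)F>>CC(=O)[C@@H:4]1[N:9](C)[CH2:7][C@@H:8](OC(F)(F)F)[C@H:1]1C`. In the dipole C4, N9 and C7, C4 carries an acetyl group, N9 carries a methyl group and C7 is a plain methylene end. The alkene `C/[CH:1]=[CH:8]\OC(F)(F)F` has a methyl group on C1 and a trifluoromethoxy group on C8. The methyl member is `C/[N+:9]([CH2-:7])=[CH:4]\C.C/[CH:1]=[CH:8]\OC(F)(F)F>>C[N:9]1[CH2:7][C@H:8](OC(F)(F)F)[C@H:1](C)[C@H:4]1C`. One thing differs: C4 carries a methyl group in place of the acetyl group. The bonds that form are C4-C1 and C7-C8. The changed group therefore sits directly on an atom that takes on a new bond.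

What would one expect from the structures alone? The forecaster judged that the alkene offered no strong handle and that the dipole itself would settle the matter. With a methyl group on C4, the dipole should be highly nucleophilic and should add readily. With the acetyl group on C4, the carbanionic character should spread into the carbonyl and leave C4 less nucleophilic. The forecaster reasoned that part of this conjugation would be given up as C4 pyramidalized. The forecaster expected the methyl member to have the lower barrier and the stabilized acetyl dipole to open a clear gap.

Unless something else is named, barriers are counted from the separated molecules and given in electronic energy, in the gas phase, at ωB97M-V/def2-TZVP//B3LYP-D3(BJ)/def2-SVP. The blind forecast that the methyl member would have the lower barrier holds: the barrier in electronic energy above the separated molecules at ωB97M-V/def2-TZVP//B3LYP-D3(BJ)/def2-SVP in the gas phase for the methyl member, -2.4 kcal/mol, is lower than that for the acetyl member, 5.5 kcal/mol. In the calculation, the barrier in electronic energy above the separated molecules at ωB97M-V/def2-TZVP//B3LYP-D3(BJ)/def2-SVP in the gas phase of the methyl member lies 7.9 kcal/mol below that of the acetyl member. As to the size of that gap, the blind forecast of 4.0 kcal/mol for the gap by which the methyl member would lie below the other, both barriers taken in electronic energy above the separated molecules at ωB97M-V/def2-TZVP//B3LYP-D3(BJ)/def2-SVP in the gas phase, came out 3.9 kcal/mol too small.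

What has to be known next is how each transition state is built. By bond order is meant the Wiberg bond order in the IAO basis, by charge the IAO charge, at B3LYP-D3(BJ)/def2-SVP. How far have the forming bonds come? The mean share of their change in bond order that the two forming bonds have made at the transition state of the methyl member, 17%, is smaller than that at the transition state of the acetyl member, 31%, and the transition state is early in both members. The changed group stands on C4. The bond to ask about next is C4-C1, then C7-C8. At the transition state of the methyl member, C4-C1 and C7-C8 are about equally far along. How evenly do the two bonds change in each member? The synchronicity at the transition state of the acetyl member, 0.86, is smaller than that at the transition state of the methyl member, 0.99.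

Where does each step end? The reaction energy in electronic energy between the separate, relaxed molecules of the two sides at ωB97M-V/def2-TZVP//B3LYP-D3(BJ)/def2-SVP in the gas phase for the methyl member, -79.3 kcal/mol, is lower than that for the acetyl member, -61.3 kcal/mol. And what do the barriers look like at the level used for the geometries? The barrier in electronic energy above the separated molecules at B3LYP-D3(BJ)/def2-SVP in the gas phase for the methyl member, -4.9 kcal/mol, is lower than that for the acetyl member, 1.2 kcal/mol.

That leaves the charges, atom by atom. On the alkene side, the two members are about the same in the charge on C1 and the charge on C8, all at the transition state. At C4, the atom bearing the changed group, the charge on C4 at the transition state of the methyl member, -0.14 e, is more positive than that at the transition state of the acetyl member, -0.17 e. At the other end of the dipole, the charge on C7 at the transition state of the methyl member, -0.32 e, is more negative than that at the transition state of the acetyl member, -0.21 e. Does the charge on C7 go along with the barrier here?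

In this pair the lower barrier in electronic energy above the separated molecules at ωB97M-V/def2-TZVP//B3LYP-D3(BJ)/def2-SVP in the gas phase goes with the more negative charge on C7 at the transition state.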